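Question: how high is the barrier of the step `CC(C)CC[C@:3]1([Cl:8])[N:2]=[N:1]1>>CC(C)CC[C:3][Cl:8].[N:2]#[N:1]`, and which different numbers can carry that name?

Two bonds have to break, C3-N2 and C3-N1, and the drawing marks no bond as forming. Both belong to the three-membered ring of `CC(C)CC[C:3]1([Cl:8])[N:2]=[N:1]1`, which holds C3, N2 and N1, with a double bond drawn between the two nitrogens. The two nitrogens leave as `[N:2]#[N:1]`, where N2-N1 is drawn triple. C3 stays behind in `CC(C)CC[C:3][Cl:8]`, bonded to Cl8 and to the alkyl chain. The step drawn here, read from left to right, is a loss of dinitrogen from a diazirine to a carbene.

Three matters are open. How high does the saddle point stand above the reactant? How far does that figure move with the kind of energy? How far does it move with the level of theory?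

An answer needs a convention: what follows is electronic energy at ωB97M-V/def2-TZVP on geometries from B3LYP-D3(BJ)/def2-SVP in the gas phase wherever nothing else is named, with each barrier counted from the reactant at its lowest located minimum. In the calculation, the step has to pass a barrier of 35.6 kcal/mol in electronic energy above the reactant at its lowest located minimum at ωB97M-V/def2-TZVP//B3LYP-D3(BJ)/def2-SVP in the gas phase.

That bare electronic energy is the bottom rung of a ladder of kinds of energy. With zero-point energy counted, the step shows a barrier of 33.3 kcal/mol in electronic energy with zero-point energy above the reactant at its lowest located minimum at ωB97M-V/def2-TZVP//B3LYP-D3(BJ)/def2-SVP in the gas phase. As an enthalpy, the saddle point stands at a barrier of 33.6 kcal/mol in enthalpy above the reactant at its lowest located minimum at ωB97M-V/def2-TZVP//B3LYP-D3(BJ)/def2-SVP in the gas phase.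

The free energy of activation is the difference in free energy between the saddle point and the reactant, the quantity that enters a rate constant. The harmonic treatment yields a barrier of 33.0 kcal/mol in free energy (harmonic, 1 atm) above the reactant at its lowest located minimum at ωB97M-V/def2-TZVP//B3LYP-D3(BJ)/def2-SVP in the gas phase. Its companion at the other standard state is a barrier of 33.0 kcal/mol in free energy (harmonic, 1 M) above the reactant at its lowest located minimum at ωB97M-V/def2-TZVP//B3LYP-D3(BJ)/def2-SVP in the gas phase. The low modes can be handled differently, and the step then has a barrier of 32.9 kcal/mol in free energy (low modes after Grimme, 1 atm) above the reactant at its lowest located minimum at ωB97M-V/def2-TZVP//B3LYP-D3(BJ)/def2-SVP in the gas phase. Changing the standard state once again brings a barrier of 32.9 kcal/mol in free energy (low modes after Grimme, 1 M) above the reactant at its lowest located minimum at ωB97M-V/def2-TZVP//B3LYP-D3(BJ)/def2-SVP in the gas phase.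

The same ladder exists at the level of the geometries. At its start, going from electronic energy to electronic energy with zero-point energy at B3LYP-D3(BJ)/def2-SVP in the gas phase lowers the barrier, counted from the reactant at its lowest located minimum, by 2.3 kcal/mol. At its end, going from electronic energy to free energy (low modes after Grimme, 1 M) at B3LYP-D3(BJ)/def2-SVP in the gas phase lowers the barrier, counted from the reactant at its lowest located minimum, by 2.7 kcal/mol.

The level of theory is the other choice, with the structures held fixed. Side by side, on the geometries optimised at B3LYP-D3(BJ)/def2-SVP, the saddle point's and those of the minima on both sides, the barrier in electronic energy above the reactant at its lowest located minimum in the gas phase comes to 35.8 kcal/mol at B3LYP-D3(BJ)/def2-SVP, 42.1 kcal/mol at PBE0-D3(BJ)/def2-SVP, 42.8 kcal/mol at ωB97X-D/def2-SVP and 35.6 kcal/mol at ωB97M-V/def2-TZVP. Two of these entries can also be read as shifts. Set against B3LYP-D3(BJ)/def2-SVP, PBE0-D3(BJ)/def2-SVP//B3LYP-D3(BJ)/def2-SVP raises the barrier, counted from the reactant at its lowest located minimum, by 6.3 kcal/mol, both in electronic energy in the gas phase. Set against B3LYP-D3(BJ)/def2-SVP, ωB97X-D/def2-SVP//B3LYP-D3(BJ)/def2-SVP raises the barrier, counted from the reactant at its lowest located minimum, by 7.0 kcal/mol, both in electronic energy in the gas phase.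

Where does the step lead, once the nitrogens have gone? The step has a reaction energy in electronic energy between the minima at the two ends of the path at B3LYP-D3(BJ)/def2-SVP in the gas phase that comes to 12.3 kcal/mol. It also has a reaction energy in electronic energy between the minima at the two ends of the path at ωB97M-V/def2-TZVP//B3LYP-D3(BJ)/def2-SVP in the gas phase that comes to 6.9 kcal/mol.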